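In `N#CC[C:1]#[N+:2][S-:3].C[CH:9]=[O:7]>>C[C@H:9]1[C:1](CC#N)=[N:2][S:3][O:7]1`, the bonds to be made are C1-C9 and S3-O7.

The step drawn here, read from left to right, is a 1,3-dipolar cycloaddition of a nitrile sulfide to a carbonyl group. This way round is one of two ways in which these two partners could add; calculation alone does not settle which way such partners take in an experiment.

What are the two partners? The left-hand molecule is a nitrile sulfide with a cyanomethyl group on C1, a triple bond between C1 and N2, a formal plus charge on N2 and a formal minus charge on S3. Its partner is acetaldehyde, whose carbonyl carbon C9 bears a methyl group and a hydrogen, with O7 as the carbonyl oxygen.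

What is given up? No bond breaks outright. C9-O7 drops to a single bond, and C1-N2, triple on the left, is drawn double on the right. The formal charges on N2 and S3 are gone.

What stands on the product side? It is a neutral five-membered ring of two carbons, one nitrogen, one sulfur and one oxygen. Its atoms run C1, N2, S3, O7, C9. The cyanomethyl group stands on C1, and C9 is a stereocentre, drawn as one enantiomer.

By reaction energy is meant the difference between the separate, relaxed molecules of the two sides; electronic energies in the gas phase are used throughout; both levels are run on one set of geometries, from B3LYP-D3(BJ)/def2-SVP.

The reaction energy of this step is -14.5 kcal/mol at B3LYP/def2-SVP, -21.4 kcal/mol at B3LYP-D3(BJ)/def2-SVP, a shift of -6.9 kcal/mol.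

In this class, with 63 steps counted, the median shift is -7.3 kcal/mol, with eight of ten between -9.4 kcal/mol and -5.6 kcal/mol; this step, not one of those counted, lies inside that span.

With a further step of this class in hand, the reaction energy at B3LYP-D3(BJ)/def2-SVP is estimated as the one at B3LYP/def2-SVP less 7.3 kcal/mol, usually to within 2.1 kcal/mol, that span's farthest reach from its median; the margin tells how well the one level can stand in for the other in this class, not how accurate either is.

On this step: -14.5 kcal/mol less 7.3 kcal/mol gives -21.8 kcal/mol, against -21.4 kcal/mol at B3LYP-D3(BJ)/def2-SVP; the two values lie 0.4 kcal/mol apart, inside the margin.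

How often such an estimate holds was counted on some computed cases of the class; for further cases it may hold less often.

B3LYP-D3(BJ)/def2-SVP puts this step's reaction energy too high: on the same geometries ωB97M-V/def2-TZVP gives -32.8 kcal/mol.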